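On the board we have `C[C:3](C)=[S+:2][O-:1].CC[C:5](C(=O)OC)=[CH2:4]>>CC[C@@:5]1(C(=O)OC)[O:1][S:2][C:3](C)(C)[CH2:4]1`, and the bonds we have to make are C3-C4 and O1-C5. No bond breaks outright on the drawing. C3-S2 drops to a single bond, and C4-C5 drops to a single bond. S2 carries the positive formal charge and O1 the negative one. C3 bears two methyl groups, C4 is a methylene end, and C5 bears an ethyl group and the ester group. As drawn, from left to right, this step is a 1,3-dipolar cycloaddition of a sulfine (a thiocarbonyl oxide) to an alkene.

The product as drawn is a five-membered ring of O1, S2, C3, C4 and C5, and C5 keeps its ethyl group and its ester group. Between the two sides we have one saddle point to talk about. There the reacting atoms form a ring of five atoms, in an endo shape, with the ester carbonyl group s-cis to the reacting C4-C5 double bond. That saddle point and the minima on both sides were optimised at B3LYP-D3(BJ)/def2-SVP, and every other level we use is a single point on those geometries. How high is the barrier of this step, and how far does that number differ from one level to the next? What becomes of the reaction energy across the same levels? The level is B3LYP-D3(BJ)/def2-SVP in the gas phase and the energies are given in electronic energy, unless something else is named; a barrier is counted from the separated molecules.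

Two single points keep the density functional and change the basis set, and a third changes both. We take the shifts ahead of the barriers themselves, in that order. For the first of the basis-set changes, in electronic energy in the gas phase, the change from B3LYP-D3(BJ)/def2-SVP to B3LYP-D3(BJ)/6-31G(d)//B3LYP-D3(BJ)/def2-SVP moves the barrier, counted from the separated molecules, by 0.3 kcal/mol, which counts as about the same. For the second, in electronic energy in the gas phase, the change from B3LYP-D3(BJ)/def2-SVP to B3LYP-D3(BJ)/def2-TZVP//B3LYP-D3(BJ)/def2-SVP raises the barrier, counted from the separated molecules, by 9.4 kcal/mol. For the level that changes both, in electronic energy in the gas phase, the change from B3LYP-D3(BJ)/def2-SVP to ωB97X-D/def2-TZVP//B3LYP-D3(BJ)/def2-SVP raises the barrier, counted from the separated molecules, by 14.5 kcal/mol.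

Now we write up the barriers themselves, with the geometry's own level at the head of the same order. The barrier in electronic energy above the separated molecules in the gas phase, always with the saddle point and the minima on both sides as optimised at B3LYP-D3(BJ)/def2-SVP, comes to 5.4 kcal/mol at B3LYP-D3(BJ)/def2-SVP, 5.7 kcal/mol at B3LYP-D3(BJ)/6-31G(d), 14.8 kcal/mol at B3LYP-D3(BJ)/def2-TZVP and 19.9 kcal/mol at ωB97X-D/def2-TZVP.

Next comes the product side of the step, the ring `CC[C@]1(C(=O)OC)CC(C)(C)SO1` set against the two starting molecules. We begin the column with a reaction energy in electronic energy between the separate, relaxed molecules of the two sides at B3LYP-D3(BJ)/def2-SVP in the gas phase that comes to -38.4 kcal/mol. Beneath it stands a reaction energy in electronic energy between the separate, relaxed molecules of the two sides at B3LYP-D3(BJ)/6-31G(d)//B3LYP-D3(BJ)/def2-SVP in the gas phase that comes to -37.4 kcal/mol. Then we write a reaction energy in electronic energy between the separate, relaxed molecules of the two sides at B3LYP-D3(BJ)/def2-TZVP//B3LYP-D3(BJ)/def2-SVP in the gas phase that comes to -20.7 kcal/mol. We close the column with a reaction energy in electronic energy between the separate, relaxed molecules of the two sides at ωB97X-D/def2-TZVP//B3LYP-D3(BJ)/def2-SVP in the gas phase that comes to -27.2 kcal/mol.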